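Which bonds have to change in `FC(F)(F)[C:5]([O:1][C@@H:8](c1ccccc1Cl)[CH:2]=[CH2:9])=[NH:6]>>FC(F)(F)[C:5](=[O:1])[NH:6][CH2:9]/[CH:2]=[CH:8]\c1ccccc1Cl`? N6-C9 has to form and O1-C8 has to break. Read along the drawing, C5-O1 rises to a double bond and N6-C5 drops to a single bond. In the three-carbon chain, C8-C2 rises to a double bond and C2-C9 drops to a single bond. The chlorophenyl group stays on C8, and the trifluoromethyl group stays on C5.

The step drawn here, read from left to right, is a [3,3]-sigmatropic rearrangement of an allylic imidate to an amide (the Overman type).

At the saddle point the reacting atoms form a ring of six atoms, in a chair shape. This one saddle point can still be quoted as several different barriers, and a sceptic asks what has to be known before trusting any of them. Which kind of energy is meant? How far does the figure move from one kind to the next? From which point is it counted?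

Unless something else is named, barriers are counted from the reactant at its lowest located minimum and given in electronic energy, in the gas phase, at ωB97M-V/def2-TZVP//B3LYP-D3(BJ)/def2-SVP.

How high is the saddle point on that count? The step faces a barrier that comes to 38.7 kcal/mol in electronic energy above the reactant at its lowest located minimum at ωB97M-V/def2-TZVP//B3LYP-D3(BJ)/def2-SVP in the gas phase.

Which figure stands once zero-point energy is included? The calculation arrives at a barrier that comes to 37.5 kcal/mol in electronic energy with zero-point energy above the reactant at its lowest located minimum at ωB97M-V/def2-TZVP//B3LYP-D3(BJ)/def2-SVP in the gas phase. The next kind to test is enthalpy, and here the step has a barrier that comes to 37.1 kcal/mol in enthalpy above the reactant at its lowest located minimum at ωB97M-V/def2-TZVP//B3LYP-D3(BJ)/def2-SVP in the gas phase.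

What about free energy? With harmonic modes, the step has a barrier that comes to 38.7 kcal/mol in free energy (harmonic, 1 atm) above the reactant at its lowest located minimum at ωB97M-V/def2-TZVP//B3LYP-D3(BJ)/def2-SVP in the gas phase. Are the low modes a weak point of that figure? Treated the other way, they leave a barrier that comes to 38.3 kcal/mol in free energy (low modes after Grimme, 1 atm) above the reactant at its lowest located minimum at ωB97M-V/def2-TZVP//B3LYP-D3(BJ)/def2-SVP in the gas phase.

One choice remains inside the free energy. The standard state of a free energy names the reference to which every species is referred, and for a dissolved species that reference is a fixed concentration. On the concentration scale, the harmonic treatment gives a barrier that comes to 38.7 kcal/mol in free energy (harmonic, 1 M) above the reactant at its lowest located minimum at ωB97M-V/def2-TZVP//B3LYP-D3(BJ)/def2-SVP in the gas phase. The Grimme treatment on that scale gives a barrier that comes to 38.3 kcal/mol in free energy (low modes after Grimme, 1 M) above the reactant at its lowest located minimum at ωB97M-V/def2-TZVP//B3LYP-D3(BJ)/def2-SVP in the gas phase.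

From where is the climb counted? Every figure so far has used the zero named in the convention. The path of this step starts at a minimum of its own, and from that zero the step shows a barrier that comes to 25.4 kcal/mol in electronic energy above the minimum at the reactant end of the path at ωB97M-V/def2-TZVP//B3LYP-D3(BJ)/def2-SVP in the gas phase.

Where does the step lead?

The step shows a reaction energy of -33.6 kcal/mol in electronic energy between the minima at the two ends of the path at B3LYP-D3(BJ)/def2-SVP in the gas phase.

The path carries a reaction energy of -30.6 kcal/mol in electronic energy between the minima at the two ends of the path at ωB97M-V/def2-TZVP//B3LYP-D3(BJ)/def2-SVP in the gas phase.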